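`Cl[C:2]([CH:3]=[CH2:7])=[CH2:1].C[N:5](C)/[CH:8]=[CH:10]/C=O`

Two new bonds have to be made here, C7-C8 and C1-C10, and nothing has to be broken outright. The partners are the chlorinated diene `Cl[C:2]([CH:3]=[CH2:7])=[CH2:1]` and the alkene `C[N:5](C)/[CH:8]=[CH:10]/C=O`, which carries a dimethylamino group on C8 and an aldehyde group on C10. C7 and C1 are the two methylene ends of the diene. When each of them is joined to one carbon of the alkene, a six-membered ring closes and the product is `C[N:5](C)[C@H:8]1[CH2:7][CH:3]=[C:2](Cl)[CH2:1][C@@H:10]1C=O`. Along the way C7-C3 drops to a single bond, C2-C1 drops to a single bond and C8-C10 drops to a single bond, while C3-C2 rises to a double bond. The chlorine stays on C2, so it ends up on the one double bond left in the ring.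

In the calculation the diene reacts s-cis and the saddle point is the exo one. Six of the labelled atoms form a ring there, and N5 stands outside that ring, attached to C8. All geometries, the saddle point and the minima on both sides of it, were optimised at B3LYP-D3(BJ)/def2-SVP in the gas phase; every other level is a single point on those structures.

What a chemist wants from such a result is the height of the barrier. How high is it, and how does the number depend on the level that is quoted with it? A word on conventions comes before the numbers: what follows is electronic energy at B3LYP-D3(BJ)/def2-SVP in the gas phase wherever nothing else is named, with each barrier counted from the separated molecules.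

For the climb to the saddle point, the barrier in electronic energy above the separated molecules in the gas phase, always with the saddle point and the minima on both sides as optimised at B3LYP-D3(BJ)/def2-SVP, comes to 17.4 kcal/mol at B3LYP-D3(BJ)/def2-SVP, 16.3 kcal/mol at B3LYP-D3(BJ)/6-31G(d), 21.7 kcal/mol at B3LYP-D3(BJ)/def2-TZVP, 17.9 kcal/mol at M06-2X/6-31G(d) and 18.3 kcal/mol at PBE0-D3(BJ)/def2-TZVP.

What does the ring closure give back? The geometry's own level finds a -29.1 kcal/mol reaction energy in electronic energy between the separate, relaxed molecules of the two sides at B3LYP-D3(BJ)/def2-SVP in the gas phase. With the next basis set the result is a -30.8 kcal/mol reaction energy in electronic energy between the separate, relaxed molecules of the two sides at B3LYP-D3(BJ)/6-31G(d)//B3LYP-D3(BJ)/def2-SVP in the gas phase. The third level of this family has a -22.7 kcal/mol reaction energy in electronic energy between the separate, relaxed molecules of the two sides at B3LYP-D3(BJ)/def2-TZVP//B3LYP-D3(BJ)/def2-SVP in the gas phase. Then come a -37.9 kcal/mol reaction energy in electronic energy between the separate, relaxed molecules of the two sides at M06-2X/6-31G(d)//B3LYP-D3(BJ)/def2-SVP in the gas phase and a -34.0 kcal/mol reaction energy in electronic energy between the separate, relaxed molecules of the two sides at PBE0-D3(BJ)/def2-TZVP//B3LYP-D3(BJ)/def2-SVP in the gas phase.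

Now the shifts of the barrier against the geometry's own level, in the same order. Going from B3LYP-D3(BJ)/def2-SVP to B3LYP-D3(BJ)/6-31G(d)//B3LYP-D3(BJ)/def2-SVP, in electronic energy in the gas phase, lowers the barrier, counted from the separated molecules, by 1.1 kcal/mol. Going from B3LYP-D3(BJ)/def2-SVP to B3LYP-D3(BJ)/def2-TZVP//B3LYP-D3(BJ)/def2-SVP, in electronic energy in the gas phase, raises the barrier, counted from the separated molecules, by 4.3 kcal/mol. Going from B3LYP-D3(BJ)/def2-SVP to M06-2X/6-31G(d)//B3LYP-D3(BJ)/def2-SVP, in electronic energy in the gas phase, moves the barrier, counted from the separated molecules, by 0.5 kcal/mol, which counts as about the same. Going from B3LYP-D3(BJ)/def2-SVP to PBE0-D3(BJ)/def2-TZVP//B3LYP-D3(BJ)/def2-SVP, in electronic energy in the gas phase, moves the barrier, counted from the separated molecules, by 0.9 kcal/mol, which counts as about the same.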